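On seeing `C/[N:5]=[C:9](/C)[C:2](=O)[OH:6]` beside `C[N:5]([OH:6])[C:9](C)=[C:2]=O`, the forecaster thought of a migration of the hydroxyl group within one molecule. The drawn structures fix the frame of the step. O6 carries its hydrogen in reactant and product alike. The bond C2-O6 breaks, and the bond O6-N5 forms. C9-N5, drawn double in the reactant, drops to a single bond. C2-C9, drawn single, rises to a double bond. C2 keeps its other oxygen and ends as the middle carbon of two cumulated double bonds, while N5 ends with three single bonds, to its methyl group, to C9 and to O6. The reacting atoms C2, C9, N5 and O6 close a ring of four atoms at the transition state, with O6 bridging the carbon that it leaves and the nitrogen that it approaches.

The forecaster reasoned that a thermal shift through such a four-centre arrangement would be geometrically and electronically unfavourable. It argued that the carbon-oxygen bond of an acid should be costly to give up, and that the nitrogen-oxygen bond should repay little of that cost. The product was therefore expected to lie above the reactant in energy. The forecaster judged that the two methyl groups would not alter this view. It reasoned further that the hydrogen would stay on O6 throughout, so that no proton transfer could ease the passage. From the unfavourable energy balance the forecaster inferred that the transition state should be late. It pictured a breaking bond that would be stretched a good way beyond its starting length, and it expected the forming bond to be the shorter of the two at that point. The barrier was guessed from what the forecaster thought usual for forbidden four-centre migrations.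

The geometry of the optimised structures comes first. The acid begins with C2-O6 at 1.35 Å at the reactant end of the path, and the saddle point has C2-O6 at 1.87 Å at the transition state. On this distance, the forecast of 1.98 Å for C2-O6 came out 0.11 Å too long, which counts as a hit. The new contact across the ring appears as O6-N5 at 1.89 Å, on the way to O6-N5 at 1.43 Å at the product end of the path. The blind forecast of 1.82 Å for O6-N5 at the transition state came out 0.07 Å too short, which counts as a hit. The stationary point is characterised by a single imaginary frequency of 717i cm-1. Within that mode, of the stretching of the two forming and breaking bonds in the imaginary mode, O6-N5 makes up 70%.

How far the electronic reorganisation has come is a question for bond orders; the bond orders are of Wiberg's kind, in the IAO basis and the charges are IAO charges, at B3LYP-D3(BJ)/def2-SVP. The calculation assigns a bond order of 0.52 for O6-N5 at the transition state and a bond order of 0.45 for C2-O6. The two bonds of the carbon and nitrogen skeleton show a bond order of 1.27 for C9-N5 and a bond order of 1.36 for C2-C9. Expressed as progress, O6-N5 has made 54% of its change in bond order, and C2-O6 has made 59% of its change in bond order. Over the pair, the two forming and breaking bonds have made 56% of their change in bond order on average. The four changes are tied to one another, with a synchronicity of 0.95 at the transition state, and along the path the bonds change in one stage. Regarding the place of the saddle point along the path, the blind forecast that the transition state would be late does not hold: the saddle point is central.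

The charges on the migrating oxygen and its two partners can be followed from the reactant. The nitrogen goes from N5 with a charge of -0.26 e at the reactant end of the path to N5 with a charge of -0.08 e at the transition state. The oxygen goes from O6 with a charge of -0.45 e at the reactant end of the path to O6 with a charge of -0.52 e at the transition state. The carbon goes from C2 with a charge of 0.48 e at the reactant end of the path to C2 with a charge of 0.42 e at the transition state.

The energies remain, and a convention is needed for them: what follows is electronic energy at ωB97M-V/def2-TZVP on geometries from B3LYP-D3(BJ)/def2-SVP in the gas phase wherever nothing else is named, with each barrier counted from the minimum at the reactant end of the path. The two minima are separated by a reaction energy in electronic energy between the minima at the two ends of the path at ωB97M-V/def2-TZVP//B3LYP-D3(BJ)/def2-SVP in the gas phase that comes to 59.1 kcal/mol. The passage through the four-membered ring requires a barrier in electronic energy above the minimum at the reactant end of the path at ωB97M-V/def2-TZVP//B3LYP-D3(BJ)/def2-SVP in the gas phase that comes to 95.1 kcal/mol. As to this height, the blind forecast of 56.0 kcal/mol for the barrier in electronic energy above the minimum at the reactant end of the path at ωB97M-V/def2-TZVP//B3LYP-D3(BJ)/def2-SVP in the gas phase came out 39.1 kcal/mol too low.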